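Take the reaction as drawn, `Cc1ccc([C:1](=[O:8])[CH:3]=[C:6]=[O:5])cc1.FC(F)(F)[CH:2]=[O:7]>>Cc1ccc([C:1]2=[CH:3][C:6](=[O:5])[O:7][C@@H:2](C(F)(F)F)[O:8]2)cc1`, and start with the bonds you have to make and break. Two bonds form: O8-C2 forms between the ketone oxygen and the aldehyde carbon, and C6-O7 forms between the ketene carbon and the aldehyde oxygen. What gives way in exchange? O8-C1 drops to a single bond, C2-O7 drops to a single bond and C3-C6 drops to a single bond, while C1-C3 rises to a double bond. The product holds a six-membered ring. In it, C2 carries the trifluoromethyl group and C1 carries the methyl-substituted benzene ring.

The step drawn here, read from left to right, is a [4+2] cycloaddition of an alpha-oxoketene with a carbonyl compound to a 1,3-dioxin-4-one.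

Look at the ring once more: O7 and O8 both stand in it, with C2 between them. How high is the climb to the saddle point? And when you say "the barrier", which number do you mean: does it stay put when the kind of energy changes, or does each kind give its own value?

Before you can quote anything, you need a convention: barriers are counted from the complex of the two partners; unless something else is named they are given in electronic energy, in the gas phase, at ωB97M-V/def2-TZVP//B3LYP-D3(BJ)/def2-SVP. On that footing the calculation gives a barrier in electronic energy above the complex of the two partners at ωB97M-V/def2-TZVP//B3LYP-D3(BJ)/def2-SVP in the gas phase that comes to 9.1 kcal/mol.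

Now step through the other kinds, one at a time. Zero-point energy is the vibrational energy that a molecule keeps even in its lowest vibrational state. Include it at both ends of the climb and you arrive at a barrier in electronic energy with zero-point energy above the complex of the two partners at ωB97M-V/def2-TZVP//B3LYP-D3(BJ)/def2-SVP in the gas phase that comes to 9.8 kcal/mol. What about heat terms? Enthalpy is the next kind, and there you meet a barrier in enthalpy above the complex of the two partners at ωB97M-V/def2-TZVP//B3LYP-D3(BJ)/def2-SVP in the gas phase that comes to 8.9 kcal/mol. Go on to free energy and the calculation reports a barrier in free energy (harmonic, 1 atm) above the complex of the two partners at ωB97M-V/def2-TZVP//B3LYP-D3(BJ)/def2-SVP in the gas phase that comes to 10.7 kcal/mol.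

How much hangs on the low modes? Treat them after Grimme and you read a barrier in free energy (low modes after Grimme, 1 atm) above the complex of the two partners at ωB97M-V/def2-TZVP//B3LYP-D3(BJ)/def2-SVP in the gas phase that comes to 10.6 kcal/mol. Does the standard state count as well? Keep the harmonic modes, change the standard state, and you reach a barrier in free energy (harmonic, 1 M) above the complex of the two partners at ωB97M-V/def2-TZVP//B3LYP-D3(BJ)/def2-SVP in the gas phase that comes to 10.7 kcal/mol. Combine both changes and the calculation lands on a barrier in free energy (low modes after Grimme, 1 M) above the complex of the two partners at ωB97M-V/def2-TZVP//B3LYP-D3(BJ)/def2-SVP in the gas phase that comes to 10.6 kcal/mol.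

That leaves the other end of the path. Where does the step lead?

The step has a -27.3 kcal/mol reaction energy in electronic energy between the minima at the two ends of the path at ωB97M-V/def2-TZVP//B3LYP-D3(BJ)/def2-SVP in the gas phase.

The step shows a -26.7 kcal/mol reaction energy in electronic energy between the minima at the two ends of the path at B3LYP-D3(BJ)/def2-SVP in the gas phase.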